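Two bonds have to be made in `COC(=O)Oc1ccc([C:1]#[N+:5][S-:9])cc1.Br[C:2]#[CH:4]>>COC(=O)Oc1ccc(-[c:1]2[n:5][s:9][cH:4][c:2]2Br)cc1`: C1-C2 and S9-C4. No bond is drawn as broken. C1-N5 and C2-C4 are drawn as triple bonds on the left and as ring bonds on the right, and each pair of atoms stays joined. The chain of C1, N5 and S9 thus meets the two carbons of the bromoalkyne end to end: C1 is joined to C2, which carries the bromine, and S9 is joined to C4, which carries the hydrogen. The aryl ring stays on C1, and the product holds a five-membered ring of C1, N5, S9, C4 and C2.

The step drawn here, read from left to right, is a 1,3-dipolar cycloaddition of a nitrile sulfide to an alkyne.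

The saddle point and the minima on both sides were optimised at B3LYP-D3(BJ)/def2-SVP in the gas phase; every other level is a single point on those geometries. How high does the saddle point stand above the separated molecules, and how far does that number differ from one level to another? What does the reaction energy come to at each level?

What follows is electronic energy at B3LYP-D3(BJ)/def2-SVP in the gas phase wherever nothing else is named, with each barrier counted from the separated molecules.

Five other levels stand beside the geometry's own, three built on its functional and two on another. The first of them changes the basis set and carries no dispersion correction in its name. In electronic energy in the gas phase, the change from B3LYP-D3(BJ)/def2-SVP to B3LYP/6-31G(d)//B3LYP-D3(BJ)/def2-SVP raises the barrier, counted from the separated molecules, by 8.3 kcal/mol. The same basis set with the correction in the level's name comes next. In electronic energy in the gas phase, the change from B3LYP-D3(BJ)/def2-SVP to B3LYP-D3(BJ)/6-31G(d)//B3LYP-D3(BJ)/def2-SVP moves the barrier, counted from the separated molecules, by 0.0 kcal/mol, which counts as about the same. The third level keeps the correction and takes up a triple-zeta basis set. In electronic energy in the gas phase, the change from B3LYP-D3(BJ)/def2-SVP to B3LYP-D3(BJ)/def2-TZVP//B3LYP-D3(BJ)/def2-SVP raises the barrier, counted from the separated molecules, by 1.9 kcal/mol. The other functional enters with the basis set of the geometry. In electronic energy in the gas phase, the change from B3LYP-D3(BJ)/def2-SVP to PBE0-D3(BJ)/def2-SVP//B3LYP-D3(BJ)/def2-SVP moves the barrier, counted from the separated molecules, by 0.2 kcal/mol, which counts as about the same. That functional then takes up the triple-zeta basis set. In electronic energy in the gas phase, the change from B3LYP-D3(BJ)/def2-SVP to PBE0-D3(BJ)/def2-TZVP//B3LYP-D3(BJ)/def2-SVP raises the barrier, counted from the separated molecules, by 1.4 kcal/mol.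

Now the barriers, in the same order of levels, with the geometry's own at the head. On the geometries optimised at B3LYP-D3(BJ)/def2-SVP, the saddle point's and those of the minima on both sides, the barrier in electronic energy above the separated molecules in the gas phase comes to 7.6 kcal/mol at B3LYP-D3(BJ)/def2-SVP, 15.9 kcal/mol at B3LYP/6-31G(d), 7.6 kcal/mol at B3LYP-D3(BJ)/6-31G(d), 9.5 kcal/mol at B3LYP-D3(BJ)/def2-TZVP, 7.4 kcal/mol at PBE0-D3(BJ)/def2-SVP and 9.1 kcal/mol at PBE0-D3(BJ)/def2-TZVP.

The reaction energies come in that order as well. At the geometry's own level the step has a reaction energy in electronic energy between the separate, relaxed molecules of the two sides at B3LYP-D3(BJ)/def2-SVP in the gas phase that comes to -83.1 kcal/mol. The first single point gives a reaction energy in electronic energy between the separate, relaxed molecules of the two sides at B3LYP/6-31G(d)//B3LYP-D3(BJ)/def2-SVP in the gas phase that comes to -76.5 kcal/mol. Next in the series stands a reaction energy in electronic energy between the separate, relaxed molecules of the two sides at B3LYP-D3(BJ)/6-31G(d)//B3LYP-D3(BJ)/def2-SVP in the gas phase that comes to -85.1 kcal/mol. The triple-zeta basis set on the same functional gives a reaction energy in electronic energy between the separate, relaxed molecules of the two sides at B3LYP-D3(BJ)/def2-TZVP//B3LYP-D3(BJ)/def2-SVP in the gas phase that comes to -81.6 kcal/mol. With the other functional the series continues with a reaction energy in electronic energy between the separate, relaxed molecules of the two sides at PBE0-D3(BJ)/def2-SVP//B3LYP-D3(BJ)/def2-SVP in the gas phase that comes to -93.0 kcal/mol. It closes with a reaction energy in electronic energy between the separate, relaxed molecules of the two sides at PBE0-D3(BJ)/def2-TZVP//B3LYP-D3(BJ)/def2-SVP in the gas phase that comes to -93.3 kcal/mol.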